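At the reactant end of the path stand the two partners, each with its bonds as drawn: the alkyne `C[C:5]#[CH:8]` and the sulfenic acid `C1COC([S:4][OH:9])O1`. The step that joins them is `C[C:5]#[CH:8].C1COC([S:4][OH:9])O1>>C/[CH:5]=[CH:8]/[S@:4](C1OCCO1)=[O:9]`. As drawn, from left to right, this step is a syn addition of a sulfenic acid to an alkyne over five centres, giving the vinyl sulfoxide.

Start by reading the drawing. In the alkyne, C5 carries the methyl group, C8 is the terminal carbon with its own hydrogen, and a triple bond joins the two. The dioxolane ring has five atoms, two of them oxygen. In the acid, S4 sits on the ring carbon between those two oxygens, and its other neighbour is O9, which carries H9.

On the right-hand side, C5 and C8 are joined by a double bond. C5 now carries the former H9, C8 now carries S4, and O9 stays on S4 as the sulfoxide oxygen, with S4-O9 going from a single to a double bond. H9 and S4 sit on the same side of the C5-C8 double bond, and the methyl group sits across from S4. So two bonds form, C5-H9 and C8-S4, and one breaks, O9-H9. Nothing in the ring or on the methyl group changes in the drawing.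

Anyone planning around this reaction has three things to settle: where the top of the climb lies, how high it stands, and how the three bonds share the work.

One note on terms: charges are IAO charges and bond orders are Wiberg bond orders in the IAO basis. One more convention: here the level is B3LYP-D3(BJ)/def2-SVP in the gas phase, energies are told in electronic energy and a barrier is measured from the complex of the two partners, save where something else is named.

H9 and S4 are the atoms to watch. Once 26% of the stretch of the path in which the bonds change lies behind, the electronic energy at B3LYP-D3(BJ)/def2-SVP in the gas phase has come to 16.6 kcal/mol above the complex of the two partners; C5-H9 measures 1.76 Å (bond order 0.13), C8-S4 measures 2.50 Å (0.19), O9-H9 measures 1.01 Å (0.73).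

Where does the transition state lie? The transition state lies at 45% of the stretch of the path in which the bonds change. Does that make it early, central or late? Early or late is judged here by the bond orders: on average the three forming and breaking bonds have come 40% of their way at the transition state (early under 40%, late over 60%), which makes it central; the place on the way, in per cent of the stretch, is a second measure. How high does it stand? The calculation gives a 20.9 kcal/mol barrier at B3LYP-D3(BJ)/def2-SVP in the gas phase, in electronic energy, above the complex of the two partners. Beside it stands a 23.7 kcal/mol barrier at ωB97M-V/def2-TZVP//B3LYP-D3(BJ)/def2-SVP in the gas phase, in electronic energy, above the complex of the two partners.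

Do O9-H9 and C5-H9 change together or one after the other? Along the path O9-H9 and C5-H9 change together. What of the three bonds one by one? C5-H9 has made half of its change by 47% of the stretch of the path in which the bonds change, O9-H9 has made half of its change by 47% of that stretch, and C8-S4 has made half of its change by 46% of that stretch. Along the path the bonds change in one stage.

Past the transition state the atoms to watch are still H9 and S4. Once 96% of the stretch of the path in which the bonds change lies behind, the electronic energy at B3LYP-D3(BJ)/def2-SVP in the gas phase has come to 7.1 kcal/mol below the complex of the two partners; C5-H9 measures 1.10 Å (bond order 0.86), C8-S4 measures 1.89 Å (0.83), O9-H9 measures 1.87 Å (0.06). The path goes on beyond the point at 96% of that stretch: the energy there is still 8.1 kcal/mol above the minimum at the product end of the path. The step as a whole comes out with a -15.2 kcal/mol reaction energy at B3LYP-D3(BJ)/def2-SVP in the gas phase, in electronic energy, between the minima at the two ends of the path.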